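Let us take the left side of the board atom by atom. In `CC(C)[C:2]#[N+:6][CH2-:1]` an isopropyl group sits on C2, C2 carries a triple bond to N6, N6 bears the formal plus charge, and next to N6 stands C1, a methylene end with the formal minus charge. C1 has two hydrogens and is bonded to N6 alone. Beside it we write `CN(C)[C:3]#[N:5]`, where a dimethylamino group sits on C3 and C3 carries a triple bond to N5, the end atom of the cyano group. N5 has nothing else bonded to it.

On the right of the arrow we write `CC(C)[C:2]1=[N:6][CH2:1][N:5]=[C:3]1N(C)C`. That drawing holds a five-membered ring and no formal charges. Walking round the ring we meet C2, N6, C1, N5 and C3, then C2 again. The isopropyl group is still on C2, and the dimethylamino group is still on C3. Two bonds form, C2-C3 and C1-N5. Each end of the three-atom chain C2, N6, C1 gains a partner from the two-atom unit C3, N5, and N6 gains no new bond in the drawing. C2-N6 and C3-N5 are each drawn triple on the left and double on the right.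

The step drawn here, read from left to right, is a 1,3-dipolar cycloaddition of a nitrile ylide to a cyano group.

Two conventions come in here. What follows is electronic energy at B3LYP-D3(BJ)/def2-SVP in the gas phase, with each barrier counted from the complex of the two partners, wherever nothing else is named. Alongside that, the bond orders are of Wiberg's kind, in the IAO basis and the charges are IAO charges.

Our eyes go to the two pairs of atoms that the new bonds join, C2 with C3 and C1 with N5. In the calculation, once 1% of the stretch of the path in which the bonds change lies behind, the electronic energy at B3LYP-D3(BJ)/def2-SVP in the gas phase has come to 8.7 kcal/mol above the complex of the two partners; C2-C3 measures 2.62 Å (bond order 0.07), C1-N5 measures 2.85 Å (0.04).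

The path runs in one stage.

Where does the transition state lie? The transition state lies at 36% of the stretch of the path in which the bonds change.

How far have the two forming bonds come there? The two forming bonds have made 23% of their change in bond order at the transition state, on average: by that measure (under 40% early, over 60% late) it is early; where it lies on the way, in per cent of the stretch, is another measure.

How high is the barrier? The calculation gives a barrier of 13.6 kcal/mol in electronic energy above the complex of the two partners at B3LYP-D3(BJ)/def2-SVP in the gas phase. Beside it stands a barrier of 13.8 kcal/mol in electronic energy above the complex of the two partners at ωB97M-V/def2-TZVP//B3LYP-D3(BJ)/def2-SVP in the gas phase.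

We go back to C2 and C3, and to C1 and N5, at the close of the stretch. On the computed path, once 100% of the stretch of the path in which the bonds change lies behind, the electronic energy at B3LYP-D3(BJ)/def2-SVP in the gas phase has come to 49.3 kcal/mol below the complex of the two partners; C2-C3 measures 1.60 Å (bond order 0.96), C1-N5 measures 1.52 Å (0.98).

The point at 100% of that stretch is not the path's end: its energy stands 11.1 kcal/mol above the minimum at the product end of the path. The whole path comes to a reaction energy of -60.4 kcal/mol in electronic energy between the minima at the two ends of the path at B3LYP-D3(BJ)/def2-SVP in the gas phase.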